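`Br[C:2]([CH:5]=[CH2:1])=[CH2:6].O=C1C=CC(=O)[CH:4]=[C:3]1Cl`

Both dienes are butadienes with one halogen on C2: `[CH2:1]=[CH:5][C:2](=[CH2:6])Br` carries bromine and `[CH2:1]=[CH:5][C:2](=[CH2:6])F` carries fluorine. Their partner in both reactions is the quinone `O=C1C=CC(=O)[C:3](Cl)=[CH:4]1`, whose double bond C4-C3 reacts. C3 carries chlorine and C4 carries hydrogen. Two bonds form, C1-C4 and C6-C3, and the reacting atoms form a ring of six at an endo transition state. C5-C2 rises to a double bond. C1-C5 drops to a single bond, C2-C6 drops to a single bond and C4-C3 drops to a single bond. The halogen sits on C2. That atom forms no new bond to the quinone, and it stands next to the reacting atom C6.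

What should a halogen on C2 do to the barrier? A blind forecaster reasoned that it would act in two opposed ways. Its lone pairs should donate into the diene and help the reaction; its pull through the sigma bonds should hurt. The forecaster judged fluorine to be the stronger puller and expected the fluoro diene to be the more deactivated partner. Bromine was thought to withdraw less and to respond to the developing charge transfer. The forecaster expected a penalty from the size of bromine near the chlorine on C3 and thought it would count for less. The forecaster expected the bromo member to have the lower barrier and guessed the size of the gap.

For the energies, barriers are counted from the separated molecules; unless something else is named they are given in electronic energy, in the gas phase, at ωB97M-V/def2-TZVP//B3LYP-D3(BJ)/def2-SVP. The blind forecast that the bromo member would have the lower barrier holds: the barrier in electronic energy above the separated molecules at ωB97M-V/def2-TZVP//B3LYP-D3(BJ)/def2-SVP in the gas phase for the fluoro member, 15.9 kcal/mol, is higher than that for the bromo member, 14.6 kcal/mol. On the size of the gap, the blind forecast of 1.3 kcal/mol for the gap by which the bromo member would lie below the other, both barriers taken in electronic energy above the separated molecules at ωB97M-V/def2-TZVP//B3LYP-D3(BJ)/def2-SVP in the gas phase, came out exactly right, which counts as a hit. Set side by side in the calculation, the barrier in electronic energy above the separated molecules at ωB97M-V/def2-TZVP//B3LYP-D3(BJ)/def2-SVP in the gas phase of the bromo member lies 1.3 kcal/mol below that of the fluoro member.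

How long are the forming bonds at each transition state? C6 stands next to the carbon with the halogen, and C1 sits at the opposite end of the diene. For bromine on C2, C1-C4 at the transition state of the bromo member, 2.11 Å, is shorter than C6-C3, 2.35 Å. For fluorine on C2, C1-C4 at the transition state of the fluoro member, 2.09 Å, is shorter than C6-C3, 2.36 Å.

How far has each bond come in the two members? As a convention, bond orders are Wiberg bond orders in the IAO basis, at B3LYP-D3(BJ)/def2-SVP. Side by side, the two members are about the same in the C1-C4 distance, the C6-C3 distance, the share of its change in bond order that C1-C4 has made and the share of its change in bond order that C6-C3 has made, all at the transition state. Along the path, the transition state is early in both members.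

Where does the step end? The products are `O=C1C=CC(=O)[C@@:3]2(Cl)[CH2:6][C:2](Br)=[CH:5][CH2:1][C@@H:4]12` and `O=C1C=CC(=O)[C@:3]2(Cl)[CH2:6][C:2](F)=[CH:5][CH2:1][C@H:4]12`, each with its halogen on C2 of the new ring. The reaction energy in electronic energy between the separate, relaxed molecules of the two sides at ωB97M-V/def2-TZVP//B3LYP-D3(BJ)/def2-SVP in the gas phase for the bromo member, -46.3 kcal/mol, is lower than that for the fluoro member, -45.1 kcal/mol.

Back at the barriers, the barrier in electronic energy above the separated molecules at B3LYP-D3(BJ)/def2-SVP in the gas phase for the bromo member, 7.6 kcal/mol, is lower than that for the fluoro member, 9.3 kcal/mol.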